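Take the reaction as drawn: `CO/[CH:2]=[CH:5]/C.FC(F)(F)[C:1](=[O:6])[O:3][OH:8]>>CO[C@H:2]1[C@H:5](C)[O:8]1.FC(F)(F)[C:1]([OH:6])=[O:3]`. Look at what stands on the atoms that react. C2 carries a methoxy group and one hydrogen, C5 carries a methyl group and one hydrogen, and these two carbons are joined by the double bond of `C/[CH:5]=[CH:2]/OC`. The two ends of that double bond therefore bear different groups: an oxygen-linked group on C2, a carbon-linked group on C5. What about the partner, `[O:6]=[C:1]([O:3][OH:8])C(F)(F)F`? Its C1 carries a trifluoromethyl group, a carbon with three fluorines on it. C1 is also bonded to O6 by a double bond and to O3 by a single bond. O3 is bonded to O8, and O8 carries H8, so the chain runs from C1 through two oxygens to a hydrogen.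

The step drawn here, read from left to right, is an epoxidation of an alkene by a peracid (the Prilezhaev reaction).

Now read the right-hand side, `CO[C@@H:2]1[O:8][C@H:5]1C` and `[O:3]=[C:1]([OH:6])C(F)(F)F`. Where has O8 gone? In the first product it is bonded to C2 and to C5, and these three atoms close a ring of three atoms, an epoxide. The methoxy group still stands on C2 and the methyl group on C5. And what is left of the peracid? A carboxylic acid, with the trifluoromethyl group still on C1.

Which bonds must form? Three: C5-O8 forms, C2-O8 forms, and H8-O6 forms. Which must break? Two: O8-H8 breaks and O8-O3 breaks. Three other bonds stay in place and change their order. C5-C2 drops to a single bond, C1-O6 drops to a single bond, and O3-C1 rises to a double bond. So O6, the doubly bonded oxygen of the peracid, ends as the oxygen that carries H8, and O3, once part of the peroxide link, ends as the doubly bonded oxygen of the acid. Count the atoms and you find every one of them again on the right: O8 has passed from one molecule to the other, and H8 has moved from O8 to O6 within the peracid's own framework.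

Energies are electronic, at B3LYP-D3(BJ)/def2-SVP in the gas phase, counted from the complex of the two partners; how far a bond has come means the share made of its change in Wiberg bond order between the path's two ends. 9.6 kcal/mol is the barrier, -61.8 kcal/mol the reaction energy. The saddle point in numbers: C5-O8 2.13 Å (bond order 0.26), C2-O8 2.47 Å (bond order 0.12), H8-O6 1.81 Å (bond order 0.09), O8-H8 0.99 Å (bond order 0.77) and O8-O3 1.75 Å (bond order 0.58). 17%: so far, on the mean, the several forming and breaking bonds have come at the saddle point; over 120 steps of the class, computed alike, the median is 28%, and the middle eight tenths run from 23% to 32%: this step lies under the lower end of that span. Of these steps the half with a reaction energy of -52.6 kcal/mol or under has its saddle points at a median of 27%, the other half at 29%: in this class the bonds have come less far at the saddle points of the more downhill steps; this step is of the more downhill half. Three classes computed alike, in the order of their median reaction energies, each with that median and with the median of how far the bonds have come at its saddle points: this step's class, 120 steps: -52.6 kcal/mol, 28%; a [3,3]-sigmatropic rearrangement of an allylic imidate to an amide (the Overman type), 90 steps: -19.1 kcal/mol, 45%; an electrocyclic ring opening of a cyclobutene, 210 steps: -9.5 kcal/mol, 45%. On a next step of this step's class allow for 5 points to either side of the class's median: eight of ten or more of its steps lie within that; less far the more downhill that next step is.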